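Question: what does the step below cost, and what does it release? How high is the barrier to the one new bond it draws?

The reaction as drawn is `c1c(cc(Br)c(O)c1C(N(c1ccc(c(C(c2ccccc2)=O)[c:5]1)Cl)C[CH:4]=[CH2:8])=O)Br>>O=C(c1c(Cl)ccc2N(C[CH:4][CH2:8][c:5]21)C(=O)c1c(c(Br)cc(Br)c1)O)c1ccccc1`.

The drawing shows an attack of an aryl radical on an allyl group that makes a six-membered ring.

In the reactant, C5 is the radical carbon of the benzene ring. It stands between the ring carbon bearing the benzoyl group and the ring carbon bearing nitrogen. Chlorine sits on the ring carbon beside the benzoyl carbon. The nitrogen carries the allyl group, whose terminal carbon is C8 and whose inner alkene carbon is C4, and also a benzoyl group with two bromines and a hydroxyl group on its ring. C8-C5 forms, C8-C4 drops to a single bond, and no bond is drawn as breaking. The product is drawn with its radical centre at C4, and the new ring takes in the nitrogen and the methylene group of the allyl chain.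

What do the two changing bonds look like in the computed structures? The alkene bond stands at C8-C4 at 1.32 Å at the start of the path, C8-C4 at 1.34 Å in the transition state and C8-C4 at 1.49 Å at the path's end. The new bond appears as C8-C5 at 2.37 Å at the saddle and C8-C5 at 1.51 Å at the path's product end.

How high does the barrier lie, then? For the energies, barriers start from the reactant-side minimum, as gas-phase free energy (1 atm, 298 K, low modes treated after Grimme). Geometries and energies were computed with OrbMol v2, a neural network potential. The ring closure meets a barrier that comes to 2.8 kcal/mol. Where does the step finish? The closure of the ring has a reaction energy that comes to -40.2 kcal/mol from the first minimum to the last. The barrier belongs to one initial conformer. The potential stands in for ωB97M-V/def2-TZVPD.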